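`N#C[S@:9]([S:2][CH3:3])=[O:4]>>[CH2:3]=[S:2].N#C[S:9][OH:4]`

`CC(C)(C)[S@:9]([S:2][CH3:3])=[O:4]>>[CH2:3]=[S:2].CC(C)(C)[S:9][OH:4]`

The two reactions shown share their class: either one, taken from left to right as drawn, is a syn elimination of a thiosulfinate over five centres, giving a thiocarbonyl compound and a sulfenic acid.

Same in both, the cyano member and the tert-butyl member: the left-hand side is one molecule, with the methyl carbon C3 on S2, S2 bonded to S9, and O4 double-bonded to S9. The right-hand side is two molecules: the thiocarbonyl compound, with C3 double-bonded to S2, and the sulfenic acid, with S9 bonded to O4 and O4 bonded to the former H3. Bond changes, once for both. New on the right: H3-O4 forms. Gone on the right: H3-C3 breaks, and S2-S9 breaks. C3-S2 rises to a double bond, and S9-O4 drops to a single bond. The one changed group is on S9: a cyano group in the cyano member, a tert-butyl group in the tert-butyl member, each attached through carbon. On the left-hand side it sits directly on S9, an atom whose bonds change. On the right-hand side it sits on S9 of the sulfenic acid, and the thiocarbonyl compound carries none of it.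

What is compared throughout is the electronic reaction energy at B3LYP-D3(BJ)/def2-SVP; reaction energies are ranked with their signs, the more negative being the lower, and not ranked at 1.0 kcal/mol or less apart; the same structures, those optimised in the gas phase, are used in both media; for both members the reaction energy is taken between the separate, relaxed molecules of the two sides, right-hand side less left-hand side.

In the gas phase, 10.8 kcal/mol is computed as the reaction energy of the cyano member, 23.8 kcal/mol as that of the tert-butyl member; the two differ by 13.0 kcal/mol, with the cyano member the lower.

For the reaction energy in a conductor-like polarizable continuum model of toluene the calculation returns 9.0 kcal/mol for the cyano member and 22.6 kcal/mol for the tert-butyl member; the cyano member's reaction energy is the lower of the two, by 13.6 kcal/mol.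

The difference, the tert-butyl member's reaction energy less the cyano member's, is what a formal exchange would cost or give: the tert-butyl member's reaction forwards together with the cyano member's backwards.

On going from the gas phase to the conductor-like model of toluene the reaction energy of the cyano member shifts by -1.8 kcal/mol, the one of the tert-butyl member by -1.2 kcal/mol; the difference was +13.0 kcal/mol and becomes +13.6 kcal/mol: a change of 0.6 kcal/mol.

From 64 reactions of this class 82 pairs were formed and counted: the median sizes are 1.2 kcal/mol for the shift of a reaction energy and 0.2 kcal/mol for the change of a difference; in eight pairs out of ten the change stays at 0.6 kcal/mol or less; a lower member can be named in the gas phase in 65 pairs: in the conductor-like model of toluene the same member is lower in 62, the other in none, and the call is too close in 3; the pairs counted for the class include this pair.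

If a further pair from the class is to be judged, the difference in the conductor-like model of toluene can be put equal to the one in the gas phase, a rule that is off by 0.6 kcal/mol or less eight times out of ten; in 62 of the 65 ranked pairs the lower member stays the same; a difference changes by 0.2 kcal/mol in the median, a reaction energy on its own shifts by 1.2 kcal/mol: at least twice as much; the counts compare one setting with the other and give no verdict on the continuum model.

Held against that rule, this pair's difference changes by 0.6 kcal/mol, within the rule's 0.6 kcal/mol; in the gas phase as in the conductor-like model of toluene, the lower reaction energy belongs to the cyano member.

How often such an estimate holds was counted on some computed cases of the class; for further cases it may hold less often.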